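How high is the barrier that a copper complex of this kind must cross when its alkene and its boron group meet? The case under discussion is drawn here: `[Cu:2]<-1(<-[P:5](C(C)(C)C)(C(C)(C)C)C(C)(C)C)([B:4]2OC(C(O2)(C)C)(C)C)<-[CH2:3]=[CH:1]1COC(Nc1ccc(NCc2ccc(Cl)cc2)nc1N)=O>>[Cu:2](<-[P:5](C(C)(C)C)(C(C)(C)C)C(C)(C)C)[C@H:1]([CH2:3][B:4]1OC(C(O1)(C)C)(C)C)COC(=O)Nc1ccc(nc1N)NCc1ccc(Cl)cc1`. The step is the shift of a boryl group from copper to the end carbon of a bound alkene. Start with the metal. Cu2 holds B4, the boron of a pinacol boronate ring, and it also holds the alkene side-on through C1 and C3. In the starting complex Cu2 holds tri-tert-butylphosphine. Of the alkene carbons, C3 is a terminal methylene, whereas C1 bears a hydrogen and a side chain: a methylene, then a carbamate whose nitrogen sits on a pyridine ring that also carries an amino group and a para-chlorobenzylamino group. By the drawing, C3-B4 forms while Cu2-B4 and Cu2-C3 break. The product of the step is an alkylcopper phosphine complex, with C1 as the carbon on the metal, and the carbamate, the pyridine and the chlorophenyl ring keep their connections throughout. The neural network potential OrbMol v2 provided both geometries and energies; OrbMol v2 was fitted to ωB97M-V/def2-TZVPD, and a small network taught at that level on like steps corrected geometries and energies alike. The drawing leaves several matters open. Does the opposite orientation of the alkene enter the account? The drawing set the direction of addition, the calculation did not find it, and the direction with Cu2 on C3 is not covered here. Did the amino groups, the carbamate or the aryl chloride get a trial of their own? No other reactive group of the molecule was tried. Which spin state applies to the copper complex? The complex was computed as a singlet at all three points. What happens at the metal as the boron moves across? Cu2-B4 is 2.02 Å before the step and 2.07 Å at the saddle. At the saddle point Cu2-C3 is 1.98 Å; it is 2.02 Å before the step and 2.96 Å after the step. The alkene carbons and the remaining contacts to the metal complete the picture. C1-C3 runs from 1.40 Å before the step to 1.48 Å in the transition structure and to 1.54 Å after the step. Cu2-C1 passes from 2.10 Å before the step to 2.02 Å in the transition structure and to 1.96 Å after the step. Before the step Cu2-P5 is 2.26 Å, at the transition state 2.19 Å, after the step 2.23 Å. C3-B4 is 1.56 Å after the step. No length is given for C3-B4 in the transition state, where the method is less sure. That leaves the energies, which answer the opening question. The zero is the starting minimum, in gas-phase electronic energy. The step requires a climb of 7.5 kcal/mol to the saddle point. The path was followed from a single starting conformer. The end lies 23.8 kcal/mol below the start. Just this step of the cycle was computed.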